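Let us put the step on the board: `C[c:11]1[n:9][cH:5][cH:3][n:6][n:8]1.CO/[CH:4]=[CH:1]/[N+](=O)[O-]>>CO[C@H:4]1[C@@:11]2(C)[N:9]=[CH:5][C@H:3]([N:6]=[N:8]2)[C@@H:1]1[N+](=O)[O-]`. We have to make two bonds, C11-C4 and C3-C1, and no pair of bonded atoms comes apart. C11-N8, C11-N9, N6-C3 and C5-C3 each drop to a single bond, and C4-C1 drops to a single bond as well. N8-N6 and N9-C5 each rise to a double bond. The molecule `C[c:11]1[n:9][cH:5][cH:3][n:6][n:8]1` is a six-membered ring. C11, which carries the methyl group, stands opposite C3 in that ring, so the two alkene carbons bridge it. C4 brings the methoxy group and C1 brings the nitro group. As drawn, from left to right, this step is a Diels-Alder reaction of an azine with an alkene or allene.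

Now we can put our questions. How high is the saddle point between these two ends? What happens to that height as we go from one kind of energy to the next? And where does the step lead?

We need a convention for the discussion: energies are given in electronic energy at ωB97M-V/def2-TZVP//B3LYP-D3(BJ)/def2-SVP in the gas phase and a barrier is counted from the separated molecules, unless something else is named. The saddle point stands at a barrier of 29.6 kcal/mol at ωB97M-V/def2-TZVP//B3LYP-D3(BJ)/def2-SVP in the gas phase, in electronic energy, above the separated molecules.

Let us leave the bare electronic energy and go one kind at a time. Next on the board comes a barrier of 30.7 kcal/mol at ωB97M-V/def2-TZVP//B3LYP-D3(BJ)/def2-SVP in the gas phase, in electronic energy with zero-point energy, above the separated molecules. Enthalpy is the following entry, with a barrier of 29.9 kcal/mol at ωB97M-V/def2-TZVP//B3LYP-D3(BJ)/def2-SVP in the gas phase, in enthalpy, above the separated molecules. Put as a shift, at B3LYP-D3(BJ)/def2-SVP in the gas phase, enthalpy in place of electronic energy moves the barrier, counted from the separated molecules, by 0.3 kcal/mol: the two values count as about the same.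

Then we turn to free energy. The entry for the harmonic treatment is a barrier of 45.0 kcal/mol at ωB97M-V/def2-TZVP//B3LYP-D3(BJ)/def2-SVP in the gas phase, in free energy (harmonic, 1 atm), above the separated molecules. As a shift, at B3LYP-D3(BJ)/def2-SVP in the gas phase, free energy (harmonic, 1 atm) in place of electronic energy raises the barrier, counted from the separated molecules, by 15.4 kcal/mol.

The treatment of low modes after Grimme gives each vibration an entropy between that of a harmonic oscillator and that of a free rotor, closer to the rotor the softer the vibration, while zero-point energy and enthalpy stay harmonic. With that treatment we reach a barrier of 45.1 kcal/mol at ωB97M-V/def2-TZVP//B3LYP-D3(BJ)/def2-SVP in the gas phase, in free energy (low modes after Grimme, 1 atm), above the separated molecules.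

The standard state is the last thing on our list. With the other standard state, the harmonic treatment comes to a barrier of 43.1 kcal/mol at ωB97M-V/def2-TZVP//B3LYP-D3(BJ)/def2-SVP in the gas phase, in free energy (harmonic, 1 M), above the separated molecules. The treatment of low modes comes to a barrier of 43.2 kcal/mol at ωB97M-V/def2-TZVP//B3LYP-D3(BJ)/def2-SVP in the gas phase, in free energy (low modes after Grimme, 1 M), above the separated molecules.

That leaves the end of the path. The step has a reaction energy of -2.0 kcal/mol at ωB97M-V/def2-TZVP//B3LYP-D3(BJ)/def2-SVP in the gas phase, in electronic energy, between the minima at the two ends of the path. The calculation also gives a reaction energy of 5.1 kcal/mol at B3LYP-D3(BJ)/def2-SVP in the gas phase, in electronic energy, between the minima at the two ends of the path.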